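Bonds to make and break in `C#[C:8][N+:7](C)([O-:6])[C:3](C)=O>>C#[C:8][O:6][N:7](C)[C:3](C)=O`: O6-C8 to make, N7-C8 to break. This step is classed by the bonds that change in it: a carbon-oxygen bond forms and a carbon-nitrogen bond breaks; the other members are steps that start from one molecule, taken from a public data set and computed anew, that share this pattern. The class takes in which changing bonds share an atom and leaves out all else in a structure; in size the members go up to 10 non-hydrogen atoms.

The reactant is one neutral molecule with two formal charges, plus on N7 and minus on O6. N7 has four neighbours: O6, a methyl carbon, C8 and C3. O6 has N7 as its sole neighbour. C8 is the inner carbon of a terminal alkyne: a triple bond joins it to an unlabelled carbon that ends the chain and carries one hydrogen. C3 is the carbonyl carbon of an acetyl group, with a double-bonded oxygen and a methyl group on it, and a single bond ties it to N7. O6 and C8 start two bonds apart, linked through N7. In the product the new O6-C8 bond puts the ethynyl group on oxygen: O6 has C8 and N7 as neighbours and no formal charge. N7-C8 is lost, and N7, with three neighbours and no formal charge, is now an amide nitrogen.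

Electronic energies in the gas phase, barriers from the minimum at the reactant end of the path; both levels on geometries from B3LYP-D3(BJ)/def2-SVP. This step's barrier is 16.3 kcal/mol at B3LYP-D3(BJ)/def2-SVP and 18.3 kcal/mol at ωB97M-V/def2-TZVP: it moves by +2.0 kcal/mol. For that change the class's median is +0.6 kcal/mol over 145 steps computed alike; eight of ten lie between -2.4 kcal/mol and +2.8 kcal/mol; this step lies inside that span. The class's median move, +0.6 kcal/mol, is smaller than the allowance, so it is the allowance that counts; the barrier at ωB97M-V/def2-TZVP of a next step computed alike is estimated by its barrier at B3LYP-D3(BJ)/def2-SVP with the class's median added, give or take 3.0 kcal/mol: the sum lay that near in eight of ten or more of the steps counted. 2.0 kcal/mol is this step's miss with nothing added, 1.4 kcal/mol its miss with the median added (16.3 kcal/mol gives 16.9 kcal/mol, against 18.3 kcal/mol at ωB97M-V/def2-TZVP); the second is within the allowance. This step is itself among the 145 steps counted.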